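`COC[C:7]1=[CH:8][CH2:9][N:1]=[N:5][C@H:3]1C`

C9-N1 and C3-N5 are the two bonds that break in `COC[C:7]1=[CH:8][CH2:9][N:1]=[N:5][C@H:3]1C>>COC/[C:7]([CH:8]=[CH2:9])=[CH:3]/C.[N:1]#[N:5]`. Besides those, C9-C8 and C7-C3 each rise to a double bond, C8-C7 drops to a single bond, and N5-N1 rises to a triple bond. As drawn, from left to right, this step is a retro-Diels-Alder loss of dinitrogen from a 3,6-dihydropyridazine to a diene.

Reading the left side again: the ring of `COC[C:7]1=[CH:8][CH2:9][N:1]=[N:5][C@H:3]1C` has six atoms, C7, C8, C9, N1, N5 and C3. C3 carries a methyl group and C7 a methoxymethyl group. Both groups stay on the open chain of the diene `[CH2:9]=[CH:8]/[C:7](=[CH:3]\C)COC`, built from C9, C8, C7 and C3, while N1 and N5 leave as `N#N`.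

Open points for these notes: how high is the saddle point between these two sides? How far does that number differ at other levels? And what is the reaction energy at each of them?

The saddle point and the minima on both sides were optimised at B3LYP-D3(BJ)/def2-SVP in the gas phase. Every other level below is a single point on those geometries. The level is B3LYP-D3(BJ)/def2-SVP in the gas phase and the energies are given in electronic energy, unless something else is named; a barrier is counted from the reactant at its lowest located minimum. The climb to the saddle point comes out as a 13.2 kcal/mol barrier in electronic energy above the reactant at its lowest located minimum at B3LYP-D3(BJ)/def2-SVP in the gas phase.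

Now the other levels, one at a time, keeping the basis set for the moment: B3LYP/def2-SVP comes next. That single point puts the step at a 12.9 kcal/mol barrier in electronic energy above the reactant at its lowest located minimum at B3LYP/def2-SVP//B3LYP-D3(BJ)/def2-SVP in the gas phase. Then the basis set changes: B3LYP-D3(BJ)/6-31G(d) is the remaining one. Here the saddle point comes out with a 12.5 kcal/mol barrier in electronic energy above the reactant at its lowest located minimum at B3LYP-D3(BJ)/6-31G(d)//B3LYP-D3(BJ)/def2-SVP in the gas phase.

Now the other end of the step, the separate molecules on each side, in the same order of levels. The step has a reaction energy of -30.3 kcal/mol in electronic energy between the separate, relaxed molecules of the two sides at B3LYP-D3(BJ)/def2-SVP in the gas phase. The next single point gives a reaction energy of -35.0 kcal/mol in electronic energy between the separate, relaxed molecules of the two sides at B3LYP/def2-SVP//B3LYP-D3(BJ)/def2-SVP in the gas phase. The remaining one comes to a reaction energy of -28.7 kcal/mol in electronic energy between the separate, relaxed molecules of the two sides at B3LYP-D3(BJ)/6-31G(d)//B3LYP-D3(BJ)/def2-SVP in the gas phase.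

Back to the barrier, now level against level, in that order again. Going from B3LYP-D3(BJ)/def2-SVP to B3LYP/def2-SVP//B3LYP-D3(BJ)/def2-SVP, in electronic energy in the gas phase, moves the barrier, counted from the reactant at its lowest located minimum, by 0.2 kcal/mol, which counts as about the same. The change of basis set is the remaining entry for these notes. Going from B3LYP-D3(BJ)/def2-SVP to B3LYP-D3(BJ)/6-31G(d)//B3LYP-D3(BJ)/def2-SVP, in electronic energy in the gas phase, moves the barrier, counted from the reactant at its lowest located minimum, by 0.7 kcal/mol, which counts as about the same.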